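`c1cc([C@@H:8]2[N:2]=[CH:5][CH2:7]2)co1`

Bonds to deal with: C7-C8 breaks, C7-C5 rises to a double bond, N2-C8 rises to a double bond, and C5-N2 drops to a single bond. C7-C5, N2-C8 and C5-N2 join atoms already bonded in the reactant. Whole reaction, labels included: `c1cc([C@@H:8]2[N:2]=[CH:5][CH2:7]2)co1>>c1cc(/[CH:8]=[N:2]\[CH:5]=[CH2:7])co1`.

The reactant is `C1=N[C@@H](c2ccoc2)C1`, one molecule with a ring of four atoms: three carbons and one nitrogen. With labels it is `c1cc([C@@H:8]2[N:2]=[CH:5][CH2:7]2)co1`. Going round the ring, N2 is double-bonded to C5, C5 is bonded to C7, C7 is bonded to C8, and C8 closes back onto N2. C5 carries one hydrogen and C7 carries two. C8 is the saturated ring carbon on nitrogen and a stereocentre; it carries one hydrogen and a furan ring. The furan is attached through one of its carbons that has no bond to the furan oxygen. This furan is the one group in the molecule apart from the hydrogens, and it sits directly on C8, one end of the bond that breaks. C5 and C7 carry hydrogens and nothing else.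

The product is `C=C/N=C\c1ccoc1`, labelled `c1cc(/[CH:8]=[N:2]\[CH:5]=[CH2:7])co1`, an isomer of the reactant: no atom enters or leaves. The four-membered ring is gone, and the furan is the one ring left. The open chain runs C8, N2, C5, C7. C8 still holds its hydrogen and the furan, attached through the same furan carbon, and is now the carbon of an imine, with its stereocentre gone. N2 stands between C8 and C5. C5 keeps its one hydrogen, and C7 is a terminal methylene, which makes C5 and C7 a vinyl group on nitrogen. As drawn, the furan on C8 and the vinyl group on N2 stand on the same side of the double bond between C8 and N2.

A card of this reaction's class is counted over 44 reactions that we have computed ourselves, each with a path that joins its two ends; each is, as drawn, a four-electron ring opening of a 1-azetine; all of them are computed here along the path that forms the new carbon-nitrogen double bond in the (Z) form, and start from a 1-azetine with a group at position 4, the saturated carbon on nitrogen. At ωB97M-V/def2-TZVP//B3LYP-D3(BJ)/def2-SVP in the gas phase, all energies are electronic; a barrier counts from the minimum at the reactant end of the path. From 35.7 kcal/mol to 42.9 kcal/mol run the middle eight tenths of the card's barriers; the median of all is 39.2 kcal/mol. The card's test on itself: each member is left out in turn and given the median of the others; the mean absolute error is 1.9 kcal/mol, and 68% of the estimates lie within two kcal/mol. For this reaction the estimate, the median of the other members, is 39.2 kcal/mol. The barrier from the calculation itself is 38.6 kcal/mol. Among the card's barriers this one lies inside the span that holds eight of ten. The estimate came out 0.6 kcal/mol too high, a miss smaller than the card's mean error of 1.9 kcal/mol. At the saddle point, C7-C8: between 2.13 Å and 2.17 Å in eight of ten of the card's reactions, 2.16 Å by the card's estimate, 2.16 Å in the calculation. As judged by how far its bonds have changed, the saddle point is central.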